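The cyanomethyl member: `CC(C)/[CH:7]=[S+:3]/[O-:1].C[C:4](C)=[CH:6]CC#N>>CC(C)[C@@H:7]1[S:3][O:1][C@H:6](CC#N)[C:4]1(C)C`. The formyl member: `CC(C)/[CH:7]=[S+:3]/[O-:1].C[C:4](C)=[CH:6]C=O>>CC(C)[C@@H:7]1[S:3][O:1][C@H:6](C=O)[C:4]1(C)C`.

The two reactions drawn here belong to one class: read from left to right, each is a 1,3-dipolar cycloaddition of a sulfine (a thiocarbonyl oxide) to an alkene.

Same in both reactions: the sulfine. C7 carries an isopropyl group and a hydrogen and is double-bonded to S3, which bears a formal plus charge; S3 is singly bonded to O1, which bears a formal minus charge. The alkene core is shared too: C4 carries two methyl groups and is double-bonded to C6, which carries one hydrogen and one further group. Two bonds form, C7-C4 and O1-C6, in the cyanomethyl member and the formyl member alike. Nothing drawn breaks outright: C7-S3 drops to a single bond, and C4-C6 drops to a single bond. The one change between the members is that further group on C6. The cyanomethyl member has a methylene there, joined to a cyano group; the formyl member has an aldehyde carbon there, double-bonded to oxygen and bearing a hydrogen. The varied group sits directly on C6, an atom of the new O1-C6 bond. Each product is a neutral saturated five-membered ring running S3, O1, C6, C4, C7, with sulfur and oxygen bonded to each other. It keeps the isopropyl group on C7, the two methyl groups on C4 and the member's own group on C6.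

Which barrier is the lower is said only for gaps over 1.0 kcal/mol; the kind of energy and the medium stay the same throughout: electronic energy, in the gas phase; for either member a barrier is the height above the separated molecules; the energies at both levels rest on the geometries optimised at B3LYP-D3(BJ)/def2-SVP. The cyanomethyl member's barrier stands at 21.8 kcal/mol and the formyl member's at 24.8 kcal/mol at B3LYP/def2-SVP: the two lie 3.0 kcal/mol apart, and the cyanomethyl member has the lower barrier. The cyanomethyl member comes to a barrier of 8.4 kcal/mol at B3LYP-D3(BJ)/def2-SVP, the formyl member to one of 12.5 kcal/mol: the two lie 4.1 kcal/mol apart, and the cyanomethyl member has the lower barrier. The change from B3LYP/def2-SVP to B3LYP-D3(BJ)/def2-SVP moves the cyanomethyl member's barrier by -13.4 kcal/mol and the formyl member's by -12.3 kcal/mol: the gap (the formyl member's barrier less the cyanomethyl member's) goes from +3.0 kcal/mol to +4.1 kcal/mol and so moves by 1.1 kcal/mol. Among 436 counted pairs that 356 reactions of the class form, by size, the median move is 10.2 kcal/mol for a barrier and 0.6 kcal/mol for a gap, and eight gaps of ten move by 1.1 kcal/mol or less; 280 of the pairs have a gap that is called at B3LYP/def2-SVP: at B3LYP-D3(BJ)/def2-SVP the order is kept in 250 of these, turned round in none and too close to call in 30; this pair is one of those counted. With a further pair of the class in view, the gap at B3LYP-D3(BJ)/def2-SVP is usually found within 1.1 kcal/mol of the gap at B3LYP/def2-SVP; the barriers themselves move at least twice as far: 10.2 kcal/mol in the median against 0.6 kcal/mol; the 1.1 kcal/mol comes from the spread of the gaps' moves and says nothing of the error of either level. For this pair the gap's move is 1.1 kcal/mol: within the 1.1 kcal/mol that covers eight cases of ten; and the order stands: the lower barrier is the cyanomethyl member's at B3LYP/def2-SVP and at B3LYP-D3(BJ)/def2-SVP.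

How often such an estimate holds was counted on some computed cases of the class; for further cases it may hold less often.

The def2-SVP basis is too small for the bonds of oxidised sulfur. B3LYP-D3(BJ)/def2-SVP puts the barriers too low: on the same geometries ωB97M-V/def2-TZVP gives 20.1 kcal/mol for the cyanomethyl member and 23.0 kcal/mol for the formyl member.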